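The bond that forms and the bond that breaks share one atom, and you can find it in this step: `[Pd+:3]([c:2]1c2ccc(C)cc2[nH]c1S(=O)(=O)c1ccc(C)cc1)(<-[P:6](C1CCCCC1)(C1CCCCC1)C1CCCCC1)<-[OH:4][B-:5]([c:1]1sccc1)(O)O>>[Pd:3](<-[OH:4][B:5](O)O)([c:2]1c([nH]c2c1ccc(C)c2)S(c1ccc(C)cc1)(=O)=O)([c:1]1sccc1)<-[P:6](C1CCCCC1)(C1CCCCC1)C1CCCCC1`. C1 leaves B5 for Pd3. The step is an aryl transfer from boron to palladium (a transmetalation). You are about to walk through three structures, and every figure you meet comes from one place. The source of both geometries and energies is a neural network potential named OrbMol v2.

Read the drawing first. What sits on palladium? Pd3 carries C2, a carbon of the five-membered ring of an indole. The neighbouring ring carbon holds a sulfonyl group with a methylphenyl ring, the fused six-membered ring holds a methyl group, and the indole nitrogen keeps its hydrogen. P6 belongs to tricyclohexylphosphine. Pd3 also holds O4, the link to boron. What sits on boron? B5 carries O4, two further hydroxyl groups and C1, a carbon of a thiophene ring. Which group moves? The thiophene ring travels, and the indole stays on Pd3. Boron keeps its three oxygens and ends as boric acid, still attached to Pd3 through O4. The drawing puts a positive charge on Pd3 and a negative one on B5 at the start, and neither charge remains at the end.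

Now for what the drawing leaves open. Where is C1 before the transfer begins? At the start C1 is bound to B5 and already reaches the fourth site on Pd3. How far has the transfer gone at the top of the path? Pd3-C1 stands at 2.11 Å at the saddle point, against 2.39 Å at the start and 2.03 Å at the end. C1-B5 is 1.66 Å at the start and 2.00 Å in the transition state. What happens to the oxygen link? B5-O4 passes from 1.56 Å at the start to 1.49 Å in the transition structure and to 1.40 Å at the end. Pd3-O4 passes from 2.11 Å at the start to 2.14 Å in the transition state. What do the other palladium bonds do? Pd3-C2 is 1.98 Å at the start, 1.98 Å in the transition state and 1.97 Å at the end. Pd3-P6 runs from 2.28 Å through 2.33 Å at the saddle point to 2.39 Å. How are the four groups arranged? Around Pd3, C1 faces P6 and O4 faces C2 at the saddle. The angle C2-Pd3-O4 is 174° at the start, 168° at the saddle point and 168° at the end. The potential was built to copy ωB97M-V in def2-TZVPD.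

Now turn to the energies, the last thing you read off this step. Gas-phase electronic energy is meant, counted from the starting minimum. How tall is the climb? The path passes over a saddle point 9.9 kcal/mol above the start. The path was followed from a single initial conformer. The end lies 4.8 kcal/mol below the start. From there you face a return barrier of 14.7 kcal/mol. Just this step of the cycle was computed.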